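Let us put the two molecules on the board and simply read them. On the left stands the methoxyfuran `CO[c:2]1[cH:3][cH:9]o[cH:8]1`, and on the right formaldehyde, `[CH2:6]=[O:5]`, with C6 doubly bonded to O5. The ring of the first molecule has five atoms, one of them oxygen. We find the methoxy group on C2. The ring neighbours of C2 are C3 and C8, and each of these carries a hydrogen. C8 is bonded to the ring oxygen. C3 is joined to C9, and C9 is the other carbon bonded to the ring oxygen. So C8 stands right beside the carbon with the methoxy group, while C3 stands between that carbon and C9. We take C8 and C9 as the two ends of the diene unit in the ring, and C6 and O5 as the two ends of the carbonyl.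

The carbonyl can go across the ring in two ways. Path 1 is `CO[c:2]1[cH:3][cH:9]o[cH:8]1.[CH2:6]=[O:5]>>CO[C:2]1=[CH:3][C@@H:9]2O[C@H:8]1[O:5][CH2:6]2`. Here C9-C6 forms and C8-O5 forms. Path 2 is `CO[c:2]1[cH:3][cH:9]o[cH:8]1.[CH2:6]=[O:5]>>CO[C:2]1=[CH:3][C@H:9]2O[C@@H:8]1[CH2:6][O:5]2`. Here C8-C6 forms and C9-O5 forms. In each path C6-O5 drops to a single bond, and the bond between C2 and C3 rises to a double bond. The two products, `CO[C:2]1=[CH:3][C@H:9]2[CH2:6][O:5][C@@H:8]1O2` and `CO[C:2]1=[CH:3][C@@H:9]2[O:5][CH2:6][C@H:8]1O2`, differ in whether C6 or O5 ends up on C8.

What would a chemist expect with only this drawing to go on? The forecaster reasoned that the methoxy group would push electron density onto C8. It reasoned that C6 would be the electrophilic end of the carbonyl. The forecaster thought that the barrier would be set mainly by the bond between a diene end and C6. The forecaster argued that path 2 would join C6 to C8 and would put the developing positive charge on C2, beside the methoxy oxygen. The forecaster judged that path 1 would put that charge on C3 and C8, and it reasoned that the methoxy group would then contribute little. The forecaster thought that the orbital picture would give the same answer. The forecaster expected that path 2 would have the lower barrier, and it guessed a size for the gap.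

Barriers are counted from the separated molecules; unless something else is named they are given in electronic energy, in the gas phase, at ωB97M-V/def2-TZVP//B3LYP-D3(BJ)/def2-SVP. The blind forecast that path 2 would have the lower barrier holds: the barrier in electronic energy above the separated molecules at ωB97M-V/def2-TZVP//B3LYP-D3(BJ)/def2-SVP in the gas phase on path 2, 16.2 kcal/mol, is lower than that on path 1, 21.4 kcal/mol. As for the size of the separation, the blind forecast of 2.5 kcal/mol for the gap by which path 2 would lie below the other, both barriers taken in electronic energy above the separated molecules at ωB97M-V/def2-TZVP//B3LYP-D3(BJ)/def2-SVP in the gas phase, came out 2.7 kcal/mol too small.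

Now we go to the saddle points themselves and draw what the two bonds look like there. By bond order is meant the Wiberg bond order in the IAO basis, by charge the IAO charge, at B3LYP-D3(BJ)/def2-SVP. We draw the first structure with 1.86 Å for C9-C6 and 2.05 Å for C8-O5 at the transition state of path 1. At the transition state of path 1, C9-C6 is further along than C8-O5. For the second structure we draw 1.83 Å for C8-C6 and 2.10 Å for C9-O5 at the transition state of path 2. At the transition state of path 2, C8-C6 is further along than C9-O5. Where along each path do these structures stand? The transition state is central in both paths.

Now we set the two paths side by side. Path 2 is favoured over path 1, of the paths computed. In numbers, the barrier in electronic energy above the separated molecules at ωB97M-V/def2-TZVP//B3LYP-D3(BJ)/def2-SVP in the gas phase of path 2 lies 5.2 kcal/mol below that of path 1. What about the two products? The reaction energy in electronic energy between the separate, relaxed molecules of the two sides at ωB97M-V/def2-TZVP//B3LYP-D3(BJ)/def2-SVP in the gas phase on path 1, -8.1 kcal/mol, and that on path 2, -8.5 kcal/mol, are about the same.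

Next we look at how the charge is spread over the reacting atoms at the two saddle points. We start at the carbon of the carbonyl: the charge on C6 at the transition state of path 1, 0.00 e, and that at the transition state of path 2, 0.01 e, are about the same. Then we take its oxygen: the charge on O5 at the transition state of path 2, -0.52 e, is more negative than that at the transition state of path 1, -0.49 e. On the ring side, the carbon that meets O5 carries a charge of 0.12 e on C8 at the transition state of path 1, and its counterpart carries a charge of 0.18 e on C9 at the transition state of path 2.

We can read the pair of barriers once more at the level used for the geometries: the barrier in electronic energy above the separated molecules at B3LYP-D3(BJ)/def2-SVP in the gas phase on path 1, 19.4 kcal/mol, is higher than that on path 2, 14.6 kcal/mol.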